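`COC(=O)[N-:2][N+:3](C)=[CH2:4].c1cc(C[C:8]#[CH:7])co1>>COC(=O)[N:2]1[N:3](C)[CH2:4][C:8](Cc2ccoc2)=[CH:7]1`

`COC(=O)[N-:2][N+:3](C)=[CH2:4].COC(=O)OC[C:8]#[CH:7]>>COC(=O)OC[C:8]1=[CH:7][N:2](C(=O)OC)[N:3](C)[CH2:4]1`

The two reactions drawn here belong to one class: read from left to right, each is a 1,3-dipolar cycloaddition of an azomethine imine to an alkyne.

Same in both: the azomethine imine. N3 carries a methyl group and a double bond to the methylene carbon C4, and the formal positive charge sits on N3. The formal negative charge sits on N2, which carries a methoxycarbonyl group. Also the same: the alkyne is terminal, with its hydrogen on C7 and a methylene linker on C8.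

Two bonds form in each reaction: C4-C8 and N2-C7. No bond breaks as drawn. C4-N3 drops to a single bond, and the triple bond C8-C7 becomes a double bond.

The one change is out on the linker. In the 3-furyl member, the linker carbon carries a furan ring, bonded through a ring carbon that does not touch the ring oxygen. In the methoxycarbonyloxy member, the linker carbon carries an oxygen, and that oxygen carries a methoxycarbonyl group. Either way, the changed group stands one carbon away from C8, an atom that gains a bond, and on no reacting atom itself.

Each product is neutral and holds a five-membered ring with two adjacent nitrogens and one carbon-carbon double bond. The ring runs N2, N3, C4, C8, C7. N2 keeps its methoxycarbonyl group, N3 keeps its methyl, and the linker with the changed group stays on C8 as a side chain.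

Either member's barrier starts from the separated molecules; which barrier is the lower is said only for gaps over 1.0 kcal/mol; the barriers are given in electronic energy, in the gas phase; each structure is the one optimised at B3LYP-D3(BJ)/def2-SVP, whatever the level of its energy.

At M06-2X/def2-TZVP one finds a barrier of 7.3 kcal/mol for the 3-furyl member and of 5.8 kcal/mol for the methoxycarbonyloxy member: the two lie 1.5 kcal/mol apart, and the methoxycarbonyloxy member has the lower barrier.

The 3-furyl member comes to a barrier of 6.0 kcal/mol at ωB97M-V/def2-TZVP, the methoxycarbonyloxy member to one of 4.6 kcal/mol, a gap of 1.4 kcal/mol with the methoxycarbonyloxy member as the lower.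

With the change of level the 3-furyl member's barrier moves by -1.3 kcal/mol and the methoxycarbonyloxy member's by -1.2 kcal/mol; the gap, the methoxycarbonyloxy member's barrier less the 3-furyl member's, goes from -1.5 kcal/mol to -1.4 kcal/mol: a move of 0.1 kcal/mol.

Taking the counted pairs of the class together, 259 pairs of 252 reactions, the same change of level moves a barrier by 1.0 kcal/mol in the median and a pair's gap by 0.2 kcal/mol, sizes without sign; eight of ten gaps move by 0.4 kcal/mol or less; taken over the 197 pairs whose gap is called at M06-2X/def2-TZVP: the same order at ωB97M-V/def2-TZVP in 196, the other order in none, too close to call in 1; the class's count takes in this pair too.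

When a further pair of the class is taken up, the gap at M06-2X/def2-TZVP carries over to ωB97M-V/def2-TZVP as it is, within 0.4 kcal/mol in eight cases of ten; the barriers themselves move at least twice as far: 1.0 kcal/mol in the median against 0.2 kcal/mol; these numbers leave aside how near either level comes to the truth.

The gap of this pair moves by 0.1 kcal/mol, which lies within the 0.4 kcal/mol that covers eight cases of ten; and the order stands: the lower barrier is the methoxycarbonyloxy member's at M06-2X/def2-TZVP and at ωB97M-V/def2-TZVP.

How often such an estimate holds was counted on some computed cases of the class; for further cases it may hold less often.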